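`C=[C:3]([O:1]C)[C:7](C)=[C:8]=[O:6]`

Question: what does exchanging the methyl group on C7 for an amino group do to the barrier and to the transition state of the shift of a methoxy group onto a ketene carbon?

Both reactions share one skeleton and one set of bond changes. In `C=[C:3]([O:1]C)[C:7](C)=[C:8]=[O:6]` and in `C=[C:3]([O:1]C)[C:7](N)=[C:8]=[O:6]` the methoxy oxygen O1 sits on C3, C3 is joined to C7, and C7 carries the ketene carbon C8 with its oxygen O6. In both, the bond O1-C8 forms and the bond C3-O1 breaks, the methoxy group ends up in an ester group, and C3 becomes the middle carbon of an allene, as in `C=[C:3]=[C:7](C)[C:8](=[O:6])[O:1]C` and `C=[C:3]=[C:7](N)[C:8](=[O:6])[O:1]C`. The reacting atoms O1, C3, C7 and C8 form a ring of four atoms at the transition state.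

The one change is the group on C7. C7 itself takes no part in the bond that forms or in the bond that breaks. It is the direct neighbour of both C8 and C3, the two carbon atoms between which O1 travels.

Three things are open. How high is each barrier? How long are the two bonds to O1 at each saddle point? Where does each step end?

On the convention for the energies: unless something else is named, an energy here is an electronic energy at ωB97M-V/def2-TZVP on geometries from B3LYP-D3(BJ)/def2-SVP in the gas phase, and a barrier is counted from the minimum at the reactant end of the path. For the barriers, the calculation finds that from the methyl member to the amino member the barrier in electronic energy above the minimum at the reactant end of the path at ωB97M-V/def2-TZVP//B3LYP-D3(BJ)/def2-SVP in the gas phase goes down by 2.1 kcal/mol, from 40.0 kcal/mol to 37.9 kcal/mol.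

Now the geometry at the saddle point, beginning with the bonds of O1 to the two neighbours of C7. In the optimised structure, C3-O1 at the transition state of the methyl member, 1.80 Å, is longer than O1-C8, 1.55 Å. With the amino group in place, O1-C8 at the transition state of the amino member, 1.55 Å, is shorter than C3-O1, 1.80 Å.

How far have the bonds come in each case? As a convention, bond orders are Wiberg bond orders in the IAO basis, at B3LYP-D3(BJ)/def2-SVP. Set side by side, the two members are about the same in the O1-C8 distance, the C3-O1 distance, the mean share of their change in bond order that the two forming and breaking bonds have made and the synchronicity, all at the transition state. As for the place on the path, the transition state is central in both members.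

What remains is the end of the step, where the reaction energy in electronic energy between the minima at the two ends of the path at ωB97M-V/def2-TZVP//B3LYP-D3(BJ)/def2-SVP in the gas phase for the amino member, -11.5 kcal/mol, is lower than that for the methyl member, -6.8 kcal/mol.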